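The forecaster pictured a concerted, many-centre hydrogenation, in which dihydrogen would split while a hydrogen shifted within the other molecule. Partner A is `[H][H]`, which bears Ha and Hb, and partner B is `[H]/N=C(/[CH2:8]C)N[C:1](=[CH2:2])C`, which bears C1, C2, H8 and C8. Partner A brings the two hydrogens Ha and Hb, joined to each other by a single bond. In partner B, C1 and C2 are joined by the double bond, C1 also bears a methyl group and a nitrogen, and C8 is the methylene carbon of the ethyl group on the amidine carbon. The drawn structures ask for three new bonds, C2-Ha, C1-H8 and C8-Hb, and Hb-Ha and C8-H8 break, and C1-C2 drops to a single bond. C2, Ha, Hb, C8, H8 and C1 make up the ring of six atoms at the transition state. The ethyl group is an ethyl group again in the product, and the net change is the addition of two hydrogens across C1-C2.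

The forecaster reasoned that splitting dihydrogen on a simple carbon-carbon double bond would be very costly. It reasoned that the relay through C8 would enlarge the cycle, and that H8 would be forced across the amidine nitrogen and carbon to reach C1. Several bonds to hydrogen would then be in flight at once. The amidine nitrogen lone pair was thought to push electron density onto C2. The hydrogen on C8 was thought to be somewhat acidic. The forecaster concluded that neither effect would make up for breaking the strong bond of dihydrogen with little new bonding in place, and it expected a barrier to match. The forecaster expected the bonds in flight to stand about midway at the transition state, from the forming bond on C2 to the breaking bond between C8 and H8. It judged that a favourable overall change and a delocalised transition state would place the saddle point central, neither clearly early nor clearly late.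

The calculation begins with the saddle point itself. The optimised structure has a single imaginary frequency of 1839i cm-1, and the path runs in one stage. How high does this point stand? The level is ωB97M-V/def2-TZVP//B3LYP-D3(BJ)/def2-SVP in the gas phase and the energies are given in electronic energy, unless something else is named; a barrier is counted from the complex of the two partners. For the whole step the calculation has a reaction energy of -35.0 kcal/mol in electronic energy between the minima at the two ends of the path at ωB97M-V/def2-TZVP//B3LYP-D3(BJ)/def2-SVP in the gas phase. On the geometries optimised at B3LYP-D3(BJ)/def2-SVP, the saddle point's and those of the minima on both sides, the barrier in electronic energy above the complex of the two partners in the gas phase comes to 71.4 kcal/mol at B3LYP-D3(BJ)/def2-SVP, 81.6 kcal/mol at M06-2X/def2-TZVP and 79.0 kcal/mol at ωB97M-V/def2-TZVP. The blind forecast of 72.0 kcal/mol for the barrier in electronic energy above the complex of the two partners at ωB97M-V/def2-TZVP//B3LYP-D3(BJ)/def2-SVP in the gas phase lies 7.0 kcal/mol under the calculated value.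

What does each partner pay to reach the saddle point? The electronic distortion energy of partner B at B3LYP-D3(BJ)/def2-SVP in the gas phase, 76.8 kcal/mol, is larger than that of partner A, 9.6 kcal/mol. Set against that distortion stands an electronic interaction energy of -13.6 kcal/mol between the two distorted partners at the transition state at B3LYP-D3(BJ)/def2-SVP in the gas phase.

The geometry comes next, beginning with dihydrogen. Partner A starts with Hb-Ha at 0.76 Å at the reactant end of the path and shows Hb-Ha at 0.94 Å at the transition state. For the new bond on C2, the path holds C2-Ha at 1.10 Å at the product end of the path and C2-Ha at 1.51 Å at the transition state. The forecast of 1.45 Å for C2-Ha is 0.06 Å shorter than the calculated value and counts as a hit. The bond that H8 leaves on C8 has C8-H8 at 1.10 Å at the reactant end of the path and C8-H8 at 1.38 Å at the transition state. The forecast of 1.40 Å for C8-H8 is 0.02 Å longer than the calculated value and counts as a hit. Two new bonds remain to be set beside the one on C2. C1-H8 at the transition state, 1.35 Å, is shorter than C2-Ha, 1.51 Å, and C2-Ha at the transition state, 1.51 Å, is shorter than C8-Hb, 1.69 Å.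

What moves as the system crosses the saddle point? C1-H8 makes up 32% of the stretching of the several forming and breaking bonds in the imaginary mode, and C8-H8 makes up 30% of the stretching of the several forming and breaking bonds in the imaginary mode.

The electrons can be followed as well. The charges are IAO charges and the bond orders are of Wiberg's kind, in the IAO basis, at B3LYP-D3(BJ)/def2-SVP. Between the two molecules, partner A has given up 0.03 e of charge at the transition state, and partner B has taken up 0.03 e of charge at the transition state. Within the ring, C1 carries 0.12 e on C1 at the reactant end of the path and 0.02 e on C1 at the transition state. The migrating H8 carries 0.13 e on H8 at the reactant end of the path and 0.15 e on H8 at the transition state.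

Bond orders give the state of each bond in the ring. The old double bond stands as C1-C2 with a bond order of 1.32. The bond order of C2-Ha at the transition state, 0.42, is larger than that of C8-Hb, 0.30. The bond order of C8-H8 at the transition state, 0.46, is smaller than that of Hb-Ha, 0.53. How far has each bond come? C2-Ha has made 43% of its change in bond order at the transition state, and C8-H8 has made 51% of its change in bond order. C1-H8 is further along than C8-Hb at the transition state, and Hb-Ha and C2-Ha are about equally far along at the transition state. On average the several forming and breaking bonds stand at 44% of their change in bond order at the transition state, with a synchronicity of 0.92 at the transition state. The blind forecast that the transition state would be central holds: the saddle point is central.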